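Bonds to make and break in `O=[C:1]1[C:9](=[O:8])[O:2][C:5](C(F)(F)F)=[C:7]1C1CC1>>[O+:8]#[C-:9].O=[C:1]=[C:7](C1CC1)[C:5](C(F)(F)F)=[O:2]`: O2-C9 and C9-C1 break, and no pair of atoms gets a bond it lacked. As drawn, from left to right, this step is a loss of carbon monoxide from a furan-2,3-dione to an alpha-oxoketene. The reactant, `[O:8]=[C:9]1[O:2][C:5](C(F)(F)F)=[C:7](C2CC2)[C:1]1=O`, is a five-membered ring running C1, C9, O2, C5, C7 and back to C1. C9 is a carbonyl carbon, double-bonded to O8 and single-bonded to the ring oxygen O2 and to C1. C1 is a second carbonyl carbon, its oxygen unlabelled, and it sits between C9 and C7. C5 and C7 share the ring's carbon-carbon double bond; C5 bears the trifluoromethyl group and O2, and C7 bears the cyclopropyl group and C1. Both breaking bonds end at C9. C9 and O8 make up `[C-:9]#[O+:8]`, drawn with a triple bond, a formal plus charge on O8 and a formal minus charge on C9. The other product is the open chain `O=[C:1]=[C:7]([C:5](=[O:2])C(F)(F)F)C1CC1`: C1-C7 rises to a double bond, giving C1 two double bonds, one to its oxygen and one to C7; C7-C5 drops to a single bond; O2-C5 rises to a double bond, making C5 a ketone carbon. Both barriers count from the reactant at its lowest located minimum, at B3LYP-D3(BJ)/def2-SVP in the gas phase, with geometries and harmonic frequencies of that level; in this class one molecule passes through the saddle point. No vibration is ever at rest; what all of them keep at absolute zero is the zero-point energy, and its change enters the barrier. With zero-point energy the barrier of this step reads 26.3 kcal/mol, in electronic energy 29.2 kcal/mol: they differ by the correction, -2.9 kcal/mol. Counted over 337 of the class's steps, the correction has a median of -2.8 kcal/mol; the middle four fifths reach from -3.0 kcal/mol to -2.6 kcal/mol; the step told here lies inside that range. A margin of 0.2 kcal/mol around the electronic barrier less 2.8 kcal/mol took in at least four in five of these steps: keep it for a further step. 29.2 kcal/mol less 2.8 kcal/mol leaves 26.4 kcal/mol; computed: 26.3 kcal/mol; the gap, 0.1 kcal/mol, lies inside the margin.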